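Which of the two new bonds in `O=[C:7]=[C:2](Cl)Cl.CC(C)[C:6]#[C:9]C>>CC(C)[C:6]1=[C:9](C)[C:2](Cl)(Cl)[C:7]1=O` is the shorter one at the transition state?

The step drawn here, read from left to right, is a [2+2] cycloaddition of a ketene with an alkyne to a cyclobutenone. Partner A is `O=[C:7]=[C:2](Cl)Cl`, which bears C2 and C7, and partner B is `C[C:9]#[C:6]C(C)C`, which bears C6 and C9.

C2 is the carbon with the two chlorine atoms, and it meets C9, the carbon with the methyl group. C7 is the carbonyl carbon, and it meets C6, the carbon with the isopropyl group. Two bonds form, C2-C9 and C7-C6, and the drawing shows none breaking. C2-C7 drops to a single bond. C6-C9, triple in partner B, is drawn double in the product. The product holds a four-membered ring. The drawing leaves several things open. Which partner gives electrons as the two meet, and what does the climb cost?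

The length question comes first. C7-C6 at the transition state, 1.75 Å, is shorter than C2-C9, 2.81 Å. The ring in the product carries a C7-C6 distance of 1.49 Å at the product end of the path and a C2-C9 distance of 1.52 Å.

Lengths alone leave open how much bonding exists at that point, and bond orders come in here. Charges are IAO charges and bond orders are Wiberg bond orders in the IAO basis, at B3LYP-D3(BJ)/def2-SVP. How far has each new bond come? The saddle point has a bond order of 0.53 for C7-C6 at the transition state and a bond order of 0.10 for C2-C9. C7-C6 stands at 52% of its change in bond order, and C2-C9 stands at 10% of its change in bond order. At the transition state, C7-C6 is further along than C2-C9. Where on the path does this point lie? The two forming bonds have made 31% of their change in bond order on average at the transition state, and the transition state is early.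

Now the electrons. Which way do they flow between the two molecules? Partner B has given up 0.34 e of charge at the transition state, and partner A has taken up 0.34 e of charge at the transition state. Within partner A, C7 carries a charge of 0.42 e on C7 at the reactant end of the path, and then a charge of 0.30 e on C7 at the transition state.

What does it cost to bring each molecule into its transition-state shape? Unless something else is named, barriers are counted from the separated molecules and given in electronic energy, in the gas phase, at ωB97M-V/def2-TZVP//B3LYP-D3(BJ)/def2-SVP. The electronic distortion energy of partner B at B3LYP-D3(BJ)/def2-SVP in the gas phase, 6.8 kcal/mol, is smaller than that of partner A, 27.0 kcal/mol. Set against these stands an electronic interaction energy of -28.9 kcal/mol between the two distorted partners at the transition state at B3LYP-D3(BJ)/def2-SVP in the gas phase. The 27.0 kcal/mol of electronic energy to distort partner A, the 6.8 kcal/mol of electronic energy to distort partner B and the electronic interaction energy of -28.9 kcal/mol between them add up to the barrier of 4.9 kcal/mol in electronic energy above the separated molecules at B3LYP-D3(BJ)/def2-SVP in the gas phase.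

How high is the barrier, then? The calculation gives an 11.3 kcal/mol barrier in electronic energy above the separated molecules at ωB97M-V/def2-TZVP//B3LYP-D3(BJ)/def2-SVP in the gas phase.

And where does the step end? The path closes with a -58.7 kcal/mol reaction energy in electronic energy between the separate, relaxed molecules of the two sides at ωB97M-V/def2-TZVP//B3LYP-D3(BJ)/def2-SVP in the gas phase.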